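Bonds to make and break, read off `[BH3-:7][NH3+:8].CN(C)c1ccc([CH:1]=[O:5])cc1>>[BH2:7][NH2:8].CN(C)c1ccc([CH2:1][OH:5])cc1`: H8-O5 and H7-C1 form, H8-N8 and B7-H7 break. The step drawn here, read from left to right, is a transfer of two hydrogens from an amine borane to a carbonyl group.

Left side, the amine borane: just boron B7 joined to nitrogen N8, drawn with a formal minus charge on B7 and a formal plus charge on N8. B7 carries three hydrogens, H7 among them. N8 carries three hydrogens, H8 among them. Neither atom has a carbon group on it. Note for later: the two remaining hydrogens on each atom stay put.

Carbonyl partner: a benzaldehyde. Its six-membered carbon ring has two substituents on opposite ring carbons, the aldehyde group and a dimethylamino group. That amino nitrogen carries two methyl groups, and neither it nor any ring atom appears in the list of changing bonds. C1 is the aldehyde carbon: bonded to a ring carbon, to its own hydrogen and, by a double bond, to O5. O5 is bonded to C1 alone and bears no hydrogen.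

Keep the pairing straight: H8 goes from N8 to O5, and H7 goes from B7 to C1. C1-O5 drops to a single bond. B7-N8 is drawn as a single line on both sides of the arrow.

Product side: the aldehyde has become an alcohol, with C1 now bearing the former H7 beside its old hydrogen and O5 bearing the former H8. The other product has two hydrogens on B7, two on N8, and no formal charges.

Barriers from the separated molecules, in electronic energy, in the gas phase, on geometries optimised at B3LYP-D3(BJ)/def2-SVP. At B3LYP/def2-SVP this step's barrier is 8.7 kcal/mol, at B3LYP-D3(BJ)/def2-SVP 4.0 kcal/mol: a move by -4.7 kcal/mol. That move has a median of -5.5 kcal/mol in its class (34 steps computed alike) and runs from -6.5 kcal/mol to -4.8 kcal/mol in eight of ten: this step lies over the upper end of that span. What to allow for on a next step of this class computed alike: 1.0 kcal/mol around the barrier at B3LYP/def2-SVP with the class's median added, as in eight of ten or more of these steps. For this step too the sum came within the allowance: 3.2 kcal/mol, 0.8 kcal/mol from its barrier at B3LYP-D3(BJ)/def2-SVP.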